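`CC[C:2]#[N+:5][N-:7]C.[CH2:3]=[CH2:9]`

Five atoms, C2, N5, N7, C9 and C3, make up the ring in which the bonds change in `CC[C:2]#[N+:5][N-:7]C.[CH2:3]=[CH2:9]>>CC[C:2]1=[N:5][N:7](C)[CH2:9][CH2:3]1`. As drawn, from left to right, this step is a 1,3-dipolar cycloaddition of a nitrile imine to an alkene. The nitrile imine `CC[C:2]#[N+:5][N-:7]C` is an open chain: C2 carries an ethyl group and is drawn with a triple bond to N5, N5 bears the formal positive charge, and N7 bears the formal negative charge and a methyl group. The alkene `[CH2:3]=[CH2:9]` brings two methylene ends, C3 and C9, joined by a double bond. The labels in `CC[C:2]1=[N:5][N:7](C)[CH2:9][CH2:3]1` show where each atom goes. The chain C2, N5, N7 supplies three ring atoms and the alkene supplies the other two. C2 is now bonded to C3 and N7 to C9, so two new bonds close a five-membered ring: C2-C3 forms, and N7-C9 forms. N5 forms no new bond with the alkene and stands in the ring between C2 and N7. C3-C9 drops to a single bond. C2-N5 is drawn triple in the reactant and double in the ring. C2 still holds its ethyl group, N7 still holds its methyl group, and the drawn ring bears no formal charges.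

The path can now be followed from the reactant end. What follows is electronic energy at B3LYP-D3(BJ)/def2-SVP in the gas phase, with each barrier counted from the complex of the two partners, wherever nothing else is named. The bond orders are of Wiberg's kind, in the IAO basis. The distances to look at are those from C2 to C3 and from N7 to C9. 24% of the way along the stretch of the path in which the bonds change, the electronic energy at B3LYP-D3(BJ)/def2-SVP in the gas phase lies 4.5 kcal/mol above the complex of the two partners; C2-C3 measures 2.46 Å (bond order 0.17), N7-C9 measures 2.52 Å (0.16). Where does the transition state lie on this stretch? The transition state is reached at 32% of the stretch of the path in which the bonds change. How high does it stand? The calculation finds a barrier that comes to 4.9 kcal/mol in electronic energy above the complex of the two partners at B3LYP-D3(BJ)/def2-SVP in the gas phase. Beside it stands a barrier that comes to 7.2 kcal/mol in electronic energy above the complex of the two partners at ωB97M-V/def2-TZVP//B3LYP-D3(BJ)/def2-SVP in the gas phase. How far has the change in bond order gone at this saddle point? At the transition state the two forming bonds stand, on average, at 22% of their change in bond order; under 40% counts as early and over 60% as late, so it is early; the per cent of the stretch measures something else, the place on the way. The path has a single stage.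

Next along the path, the atoms to read are again C2 and C3, N7 and C9. 100% of the way along the stretch of the path in which the bonds change, the electronic energy at B3LYP-D3(BJ)/def2-SVP in the gas phase lies 51.3 kcal/mol below the complex of the two partners; C2-C3 measures 1.59 Å (bond order 0.97), N7-C9 measures 1.63 Å (0.91). The path goes on beyond the point at 100% of that stretch: the energy there is still 12.7 kcal/mol above the minimum at the product end of the path. The whole path yields a reaction energy of -64.0 kcal/mol in electronic energy between the minima at the two ends of the path at B3LYP-D3(BJ)/def2-SVP in the gas phase.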